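Let us start with what the forecaster has on the board and what it lacks. It has the two drawn structures, the reactant `N=[C:8]=[N:9][C:7](N)(N)[CH2:4]O` and the product `[H]/N=[C:8](\[N:9]=[C:7](N)N)[CH2:4]O`, the bonds that change, and the question asked. It has no energy, no optimised geometry, no number at all.

We read the drawing ourselves. C7 is a saturated carbon carrying two amino groups, the hydroxymethyl carbon C4 and the nitrogen N9. N9 leads on to C8, the middle carbon of a cumulated unit whose other end is an imine nitrogen with one hydrogen. In the product C4 stands on C8. So C4-C7 breaks and C4-C8 forms, and N9 stays as the bridge between the two carbons. The reacting atoms C4, C7, N9 and C8 form a ring of four atoms at the transition state.

Now the forecast. The forecaster reasoned that C7 could let go of C4 readily, because its three nitrogen neighbours would feed electron density into the emptying orbital. It thought that C8 would be a natural place for a migrating carbon that arrives with the bonding pair. Against this, the forecaster argued that such a shift through a four-centre array should be intrinsically difficult, and that the hydroxymethyl group should be a poor migrating group. The forecaster judged that the conjugated product would be much more stable than the reactant, so that the barrier would be moderated. For the geometry it expected two partial bonds of like length, with the breaking one somewhat the shorter, since the release of energy would pull the saddle point toward the reactant side. It expected the demands of the small ring to keep the two distances alike. On balance the forecaster pictured a central transition state.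

We turn to the geometry. In the optimised reactant we find C4-C7 measuring 1.55 Å at the reactant end of the path, an ordinary single bond on the drawing. At the saddle point the same contact appears as C4-C7 measuring 2.20 Å at the transition state. The forecast of 2.05 Å for C4-C7 is 0.15 Å shorter than the calculated value and counts as a hit.

The other side of the ring is the contact that becomes the new bond. The optimised saddle point has C4-C8 measuring 2.25 Å. On this distance, the forecast of 2.15 Å for C4-C8 is 0.10 Å shorter than the calculated value and counts as a hit. Where the path ends, the calculation leaves C4-C8 measuring 1.52 Å at the product end of the path.

Lengths tell us where the atoms are; how much bonding remains is a separate question. A word on definitions before we go on: the bond orders are of Wiberg's kind, in the IAO basis and the charges are IAO charges, at B3LYP-D3(BJ)/def2-SVP. For the bond that is being given up, C4-C7 stands at 64% of its change in bond order at the transition state. For the one being made, C4-C8 stands at 27% of its change in bond order. The bridge can be read too, with a bond order of 1.00 for C7-N9 and a bond order of 1.62 for C8-N9. The migrating carbon itself is worth a look: the calculation has C4 with a charge of -0.05 e at the reactant end of the path and then C4 with a charge of -0.21 e at the transition state. Putting the two changing bonds side by side, on average the two forming and breaking bonds stand at 46% of their change in bond order. As to where the saddle point lies along the path, the blind forecast that the transition state would be central holds: the saddle point is central.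

What is left is the energy, and we fix the convention once: what follows is electronic energy at ωB97M-V/def2-TZVP on geometries from B3LYP-D3(BJ)/def2-SVP in the gas phase wherever nothing else is named, with each barrier counted from the minimum at the reactant end of the path. From one end of the path to the other the calculation yields a reaction energy of -19.1 kcal/mol in electronic energy between the minima at the two ends of the path at ωB97M-V/def2-TZVP//B3LYP-D3(BJ)/def2-SVP in the gas phase. The height of the saddle point we can look at with two other functionals on the same structures. One of them returns a 60.8 kcal/mol barrier in electronic energy above the minimum at the reactant end of the path at B3LYP-D3(BJ)/def2-SVP in the gas phase. Another returns a 67.1 kcal/mol barrier in electronic energy above the minimum at the reactant end of the path at M06-2X/def2-TZVP//B3LYP-D3(BJ)/def2-SVP in the gas phase. The value we keep on the board is a 66.7 kcal/mol barrier in electronic energy above the minimum at the reactant end of the path at ωB97M-V/def2-TZVP//B3LYP-D3(BJ)/def2-SVP in the gas phase. The blind forecast of 42.0 kcal/mol for the barrier in electronic energy above the minimum at the reactant end of the path at ωB97M-V/def2-TZVP//B3LYP-D3(BJ)/def2-SVP in the gas phase lies 24.7 kcal/mol under the calculated value.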